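What sits on the reacting atoms? The drawing settles that: `FC(F)(F)c1cccc([C:1]([CH:2]=[C:3]=[O:5])=[O:9])c1.C[C:4]#[C:8]C>>C[c:4]1[o:9][c:1](-c2cccc(C(F)(F)F)c2)[cH:2][c:3](=[O:5])[c:8]1C`. C1 carries the aryl ring, which bears a trifluoromethyl group, and C1 is double-bonded to O9. C2 bears one hydrogen and stands between C1 and C3. C3 is the ketene carbon, double-bonded to both C2 and O5. In the other partner, C4 and C8 share a triple bond and each bears one methyl group. Two bonds form: O9-C4 and C3-C8. The ring of `Cc1oc(-c2cccc(C(F)(F)F)c2)cc(=O)c1C` has six members.

As drawn, from left to right, this step is a [4+2] cycloaddition of an alpha-oxoketene with an alkyne to a 4H-pyran-4-one.

The forecaster judged C3 to be the electrophilic target for the alkyne, with the ketone at C1 and the trifluoromethyl group pulling density away. It expected O9 to bond only once the alkyne had begun to pass electrons into the ketene. The forecaster concluded that C3-C8 would change before O9-C4. The forecaster reasoned that one methyl group would poorly stabilise a vinyl-type cation at C4, so the oxygen closure should stay close enough to rule out a separate intermediate. It concluded that the path would run in one stage. The forecaster reasoned that the unactivated alkyne would have to distort from linearity, and that this would make the barrier larger than for an electron-rich alkene. The forecaster expected a transition state in the middle of the path, with both partners bent.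

All of that still has to face the calculation, and the terms come first. Energies are given in electronic energy at B3LYP-D3(BJ)/def2-SVP in the gas phase, unless something else is named, and a barrier is counted from the complex of the two partners. By bond order is meant the Wiberg bond order in the IAO basis, by charge the IAO charge.

How far apart are O9 and C4, and C3 and C8, at the opening of the stretch? At 1% of the stretch of the path in which the bonds change the electronic energy at B3LYP-D3(BJ)/def2-SVP in the gas phase is 14.0 kcal/mol above the complex of the two partners, with O9-C4 at 2.59 Å (bond order 0.02), C3-C8 at 2.46 Å (0.09).

Where on that stretch does the saddle point lie? The transition state lies at 35% of the stretch of the path in which the bonds change. The blind forecast that the transition state would be central does not hold: judged by how far the bond changes have come at the transition state, 27% on average (under 40% early, over 60% late), the transition state is early; the per cent of the stretch says where it lies on the way, which is another measure.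

And how high is that saddle point, counted honestly? The calculation holds a barrier in electronic energy above the complex of the two partners at ωB97M-V/def2-TZVP//B3LYP-D3(BJ)/def2-SVP in the gas phase that comes to 26.7 kcal/mol. Beside it stands a barrier in electronic energy above the complex of the two partners at B3LYP-D3(BJ)/def2-SVP in the gas phase that comes to 21.6 kcal/mol. The blind forecast of 25.0 kcal/mol for the barrier in electronic energy above the complex of the two partners at B3LYP-D3(BJ)/def2-SVP in the gas phase lies 3.4 kcal/mol over the calculated value.

Which of the two new bonds really moves first, C3-C8 or O9-C4? The blind forecast that C3-C8 would change before O9-C4 along the path holds: along the path C3-C8 changes before O9-C4.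

And what has become of O9-C4 and C3-C8 in the middle of the stretch? At 50% of the stretch of the path in which the bonds change the electronic energy at B3LYP-D3(BJ)/def2-SVP in the gas phase is 19.5 kcal/mol above the complex of the two partners, with O9-C4 at 2.25 Å (bond order 0.25), C3-C8 at 1.67 Å (0.71).

At 50% of that stretch the path is not yet at its end: the energy there lies 71.8 kcal/mol above the minimum at the product end of the path. The calculation gives a reaction energy in electronic energy between the minima at the two ends of the path at B3LYP-D3(BJ)/def2-SVP in the gas phase that comes to -52.3 kcal/mol.

In how many stages does all of this run? The blind forecast that the path would run in one stage holds: the path runs in one stage.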